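Start with the drawing, `COC(=O)[N-:5][N+:4](C)=[CH2:9].Br[C:8]#[CH:6]>>COC(=O)[N:5]1[N:4](C)[CH2:9][CH:6]=[C:8]1Br`, and with what sits on the reacting atoms. As drawn, from left to right, this step is a 1,3-dipolar cycloaddition of an azomethine imine to an alkyne. In the azomethine imine, `[CH2:9]=[N+:4](C)[N-:5]C(=O)OC`, N5 carries the formal negative charge and a methoxycarbonyl group, bonded to it through the carbonyl carbon. Its neighbour N4 carries the formal positive charge and a methyl group, and it is double-bonded to C9, a methylene end with two hydrogens and no other substituent. The alkyne, `[CH:6]#[C:8]Br`, is bromoacetylene: C8 bears the bromine, C6 bears a hydrogen, and a triple bond joins the two carbons. Two bonds form: C9-C6 at the hydrogen-bearing end of the alkyne and N5-C8 at the bromine-bearing end. C9-N4 drops to a single bond, and C6-C8 drops to a double bond. The product, `COC(=O)[N:5]1[C:8](Br)=[CH:6][CH2:9][N:4]1C`, is a five-membered ring that carries no formal charge. In that ring, C6 and C8 are the two alkene carbons, and C9 is the saturated carbon between N4 and C6. A barrier is counted from the separated molecules; every structure stays as optimised in the gas phase; a solvent model changes the energy alone; one level serves throughout, B3LYP-D3(BJ)/def2-SVP, and the energies are electronic. For this step the calculation gives a barrier of 5.1 kcal/mol in the gas phase and of 7.2 kcal/mol in a conductor-like polarizable continuum model of acetonitrile: a change of +2.1 kcal/mol. Among the steps counted for the class, 187 in all, this change of medium moves the barrier by +3.1 kcal/mol in the median; +1.7 kcal/mol to +5.7 kcal/mol covers eight of ten steps; this step, itself counted, lies within that span. If a further step of this class is in question, the class's rule gives that step's barrier in the conductor-like model of acetonitrile as the one in the gas phase plus 3.1 kcal/mol, in most cases within 2.6 kcal/mol, the span's greatest distance from the median; what the margin covers is the shift's spread among the counted steps, not a model's error; at 2.6 kcal/mol the margin is over half of the median's 3.1 kcal/mol: the rule says which way the barrier shifts rather than how far. This step's barrier by the rule is 5.1 kcal/mol plus 3.1 kcal/mol, which is 8.2 kcal/mol; the barrier computed in the conductor-like model of acetonitrile is 7.2 kcal/mol, and that leaves 1.0 kcal/mol, inside the margin; the barrier in the gas phase, left as it is, lies 2.1 kcal/mol from the value computed in the conductor-like model of acetonitrile.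

How often such an estimate holds was counted on some computed cases of the class; for further cases it may hold less often.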